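`COc1ccc([C@@H:9]2[CH:3]=[CH:7][O:2]2)cc1`

A para-methoxyphenyl group stands on C9, and the oxygen O2 is bonded to that same carbon; C9 also carries one hydrogen and is joined to C3. The reaction as drawn is `COc1ccc([C@@H:9]2[CH:3]=[CH:7][O:2]2)cc1>>COc1ccc(/[CH:9]=[CH:3]/[CH:7]=[O:2])cc1`. As drawn, from left to right, this step is a four-electron ring opening of a 2H-oxete.

The reactant holds a four-membered ring of one oxygen and three carbons. Around it the atoms run O2, C9, C3, C7 and back to O2, with a double bond between C3 and C7. C9 is the one saturated ring carbon and the one stereocentre of the molecule, drawn with a defined configuration. C3 and C7 each carry one hydrogen and no further group, so the aryl group on C9 is the one substituent on the ring. O2 bears two carbons, C9 and C7: it is an ether oxygen on the saturated side and an enol-ether oxygen on the alkene side. The methoxy group stands para to C9 on the benzene ring and is bonded to none of the ring atoms.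

One bond breaks, O2-C9, and no new sigma bond is drawn. O2-C7 rises to a double bond, C3-C9 rises to a double bond, and C7-C3 drops to a single bond. New in the product is an open chain with an aldehyde at C7, where O2 is now a carbonyl oxygen bound to one carbon, and an alkene between C9 and C3, drawn trans, with the aryl group and one hydrogen on C9. The stereocentre of the reactant is gone, and the two molecules are isomers.

Gas phase, electronic energies, barriers from the reactant at its lowest located minimum; the geometries come from B3LYP-D3(BJ)/def2-SVP. 14.3 kcal/mol at B3LYP-D3(BJ)/def2-SVP, 18.8 kcal/mol at ωB97M-V/def2-TZVP: this step's barrier moves by +4.5 kcal/mol between the two. For that change the class's median is +3.3 kcal/mol over 206 steps computed alike; eight of ten lie between +2.5 kcal/mol and +4.7 kcal/mol; this step lies inside that span. For a next step of this class computed alike: add the class's median to the barrier at B3LYP-D3(BJ)/def2-SVP and allow for 1.4 kcal/mol: so near the sum came to the barrier at ωB97M-V/def2-TZVP in eight of ten or more of these steps. This step's own sum, 17.6 kcal/mol, misses its barrier at ωB97M-V/def2-TZVP by 1.2 kcal/mol: within the allowance.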